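Student: How high is the barrier for moving the methyl group in `[H]/N=C(/O)C(C)[C-]=[NH2+]`, and what does the saddle point look like?

Tutor: Let us take it as a forecaster took it, somebody who could see the drawn structures, the list of bonds that change and the method, and who saw no number at all. The step is `[H]/N=C(/O)[CH:2]([C-:8]=[NH2+:3])[CH3:7]>>[H]/N=C(O)\[CH:2]=[C:8](\[NH2:3])[CH3:7]`. In the reactant the methyl carbon C7 is bonded to C2, and C2 is bonded to C8, which is drawn with a negative formal charge next to the positively charged N3. In the product `[H]/N=C(O)\[CH:2]=[C:8](/[CH3:7])[NH2:3]` the methyl carbon is bonded to C8. Between the two pictures C7-C2 breaks and C7-C8 forms. The three atoms C2, C7 and C8 make up the small ring of the transition state.

Now the reasoning from the structures alone. The forecaster pictured C8 as a carbene centre whose empty orbital is fed by the lone pair on N3. It reasoned that the neighbouring bond to the methyl group could shift across to such a centre. The forecaster argued that a methyl group should migrate with poorer overlap than a hydrogen atom would. It thought that the amino group would damp the pull of C8, and that both features should raise the cost. Against that, the forecaster expected a strong driving force from a conjugated product. It reasoned that the old bond would not be lost before the new one began to form, so the cost should stay moderate. For the geometry, the forecaster pictured C7 bridging C2 and C8, with the breaking bond expected to be stretched and the forming contact expected to be the longer of the two. The forecaster judged the bridge close enough to symmetric that the transition state should be central.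

Then the calculation, geometry before energy. The saddle point shows 2.03 Å for C7-C2 and 1.91 Å for C7-C8 at the transition state. To say how far the bonds have changed we need a convention: charges are IAO charges and bond orders are Wiberg bond orders in the IAO basis, at B3LYP-D3(BJ)/def2-SVP on the data set's geometries. The migrating carbon is tied to both neighbours, with C7-C2 with a bond order of 0.45 at the transition state and C7-C8 with a bond order of 0.52. On how far each has come: C7-C2 stands at 54% of its change in bond order, and C7-C8 stands at 49% of its change in bond order. The two other bonds at C8 show C8-C2 with a bond order of 1.41 and C8-N3 with a bond order of 1.31. The calculation puts C7 with a charge of -0.34 e on the methyl carbon.

For the energies a convention comes in as well: energies are given in electronic energy at B3LYP-D3/TZVP in the gas phase, unless something else is named, and a barrier is counted from the reactant as the data set optimised it on its own. The RGD1 data set gives the energies, at B3LYP-D3/TZVP; ours, on the set's geometries, are the bond orders and charges, at B3LYP-D3(BJ)/def2-SVP; the set assigned the saddle point to this reaction with a trained classifier, and it reports no path followed from it at a DFT level. The data set lists this step in the opposite direction: the side told here as the reactant is the one that it lists as the product, and the barrier told here is counted from the data set's own energies of the saddle point and of that side. The calculation gives a barrier in electronic energy at B3LYP-D3/TZVP in the gas phase (above the reactant as the data set optimised it on its own) that comes to 40.7 kcal/mol. For the balance between the two sides it gives a reaction energy in electronic energy at B3LYP-D3/TZVP in the gas phase (between the molecules of the two sides, each as the data set optimised it on its own) that comes to -40.5 kcal/mol. The way back has a reverse barrier of 81.2 kcal/mol in electronic energy at B3LYP-D3/TZVP in the gas phase (above the product as the data set optimised it on its own).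

Now the verdicts, item by item. On the height of the barrier: the blind forecast of 23.0 kcal/mol for the barrier in electronic energy at B3LYP-D3/TZVP in the gas phase (above the reactant as the data set optimised it on its own) was 17.7 kcal/mol too low. On the breaking bond: the blind forecast of 1.92 Å for C7-C2 at the transition state was 0.11 Å too short, which counts as a hit. On the forming bond: the forecast of 2.10 Å for C7-C8 was 0.19 Å too long. On the position of the saddle point: the blind forecast that the transition state would be central holds: this is a central transition state.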